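In `CN(C)/[C:5]([CH:11]=[CH2:7])=[CH:10]/[CH:4]=[CH:2]\[CH3:6]>>CN(C)[C:5](=[CH:11]/[CH3:7])/[CH:10]=[CH:4]\[CH:2]=[CH2:6]`, one end of the carbon chain is a methyl group, C6, which carries H6 and is bonded to C2. The other end is a terminal methylene, C7, double-bonded to C11. C11 sits on C5, and C5 carries a dimethylamino group through its nitrogen.

The step drawn here, read from left to right, is a [1,7]-sigmatropic hydrogen shift.

What does the reactant's skeleton look like? Seven carbons form one unbranched chain, in the order C6, C2, C4, C10, C5, C11, C7, and the molecule is a conjugated triene with double bonds between C2 and C4, between C10 and C5, and between C11 and C7. C2, C4, C10 and C11 each bear one hydrogen. The two inner double bonds are drawn cis along the chain: C11 and C4 stand cis on the double bond between C5 and C10, and C10 and C6 stand cis on the double bond between C4 and C2.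

Which bonds to H6 change? H6-C6 breaks and H6-C7 forms, so one hydrogen goes from one end of the chain to the other. One bond forms and one breaks in the whole step.

What happens along the chain between those ends? All six carbon-carbon bonds of the chain change order. C6-C2 rises to a double bond, C4-C10 rises to a double bond, and C5-C11 rises to a double bond. C2-C4 drops to a single bond, C10-C5 drops to a single bond, and C11-C7 drops to a single bond.

What is new in the product? In `[CH2:6]=[CH:2]/[CH:4]=[CH:10]\[C:5](=[CH:11]/[CH3:7])N(C)C`, C7 is now a methyl group on C11, C6 is a terminal methylene, and C5, still bearing the dimethylamino group, stands in a double bond to C11.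

In this class one molecule passes through the saddle point; level, geometries and harmonic frequencies: B3LYP-D3(BJ)/def2-SVP; an ideal gas, 298.15 K, 1 atm; barriers count from the reactant at its lowest located minimum. A Gibbs free energy of activation adds to the electronic barrier the changes in zero-point energy, thermal enthalpy and, times minus the temperature, entropy. The barrier goes from 23.3 kcal/mol in electronic energy to 22.4 kcal/mol in free energy: by -0.9 kcal/mol. Over 333 counted reactions of the class: a median of -0.6 kcal/mol, -1.4 kcal/mol to 0.0 kcal/mol for four in five; here it lies inside that range. What to try on a further reaction of the class: take off 0.6 kcal/mol, allow a margin of 0.8 kcal/mol; at least four cases in five stayed inside that. What the median correction gives here, 22.7 kcal/mol, misses the computed 22.4 kcal/mol by 0.3 kcal/mol: inside the margin.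

How often such an estimate holds was counted on some computed cases of the class; for further cases it may hold less often.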